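`C/[CH:8]=[C:5](C)/[N:3]=[C:6](/N)O`

The bonds to be made and changed at C5, C6, C8 and N3 stand in the reaction `C/[CH:8]=[C:5](C)/[N:3]=[C:6](/N)O>>C[CH:8]1[N:3]2[C:6](N)(O)[C:5]21C`. The steps classed with this one are steps that start from one molecule, taken from a public data set and computed anew; they share one pattern of bonds with it: a carbon-carbon bond forms, a carbon-nitrogen bond forms, a carbon-carbon double bond becomes a single bond and a carbon-nitrogen double bond becomes a single bond. The sorting looks at the changing bonds and at which of them share an atom, at nothing beyond in the molecule; the members hold up to 9 non-hydrogen atoms. The reactant is an open chain of four reacting atoms, C8, C5, N3 and C6, with a double bond between C8 and C5, a single bond between C5 and N3, and a double bond between N3 and C6. C8 carries one methyl group and one hydrogen, C5 carries one methyl group, and C6 carries an amino group and a hydroxyl group. N3 carries no hydrogen, and neither molecule has a formal charge. Two bonds form, C6-C5 and C8-N3, each between an end atom and an inner atom of the chain. C5-C8 drops to a single bond, and C6-N3 drops to a single bond. The product is bicyclic: two three-membered rings, one of C5, C6 and N3 and one of C5, C8 and N3, have C5 and N3 in common. N3 now bears three ring bonds, C5 bears three ring bonds and its methyl group, C6 bears two ring bonds with the amino and hydroxyl groups, and C8 bears two ring bonds with its methyl group and hydrogen. B3LYP-D3(BJ)/def2-SVP, gas phase, for energies, geometries and harmonic frequencies alike; in this class one molecule passes through the saddle point, and both barriers count from the minimum at the reactant end of the path. Zero-point energy is what a molecule's vibrations keep at absolute zero; a barrier takes in its change from starting point to saddle point. -2.4 kcal/mol: that is the correction of this step, whose barrier is 73.1 kcal/mol in electronic energy and 70.7 kcal/mol with zero-point energy. 77 steps counted for the class: a median correction of -1.9 kcal/mol, four in five between -2.8 kcal/mol and -0.5 kcal/mol; this step's correction lies inside that range. On a further step of the class take 1.9 kcal/mol off the electronic barrier and keep a margin of 1.4 kcal/mol: that held in at least four of five counted steps. For this step the median correction gives 71.2 kcal/mol, the computed barrier 70.7 kcal/mol: a gap of 0.5 kcal/mol, inside the margin.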